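`C/[C:3](=[CH:2]/[C:8](C(F)(F)F)=[O:7])[O:4][C:6](=O)c1ccccc1F>>C[C:3](/[CH:2]=[C:8](/C(F)(F)F)[O:7][C:6](=O)c1ccccc1F)=[O:4]`

`C/[C:3](=[CH:2]/[C:8](C(F)(F)F)=[O:7])[O:4][C:6](=O)c1ncco1>>C[C:3](/[CH:2]=[C:8](/C(F)(F)F)[O:7][C:6](=O)c1ncco1)=[O:4]`

Read from left to right, both reactions drawn here are of one class: each is a 1,5-shift of an acyl group between the two oxygens of an enol ester of a 1,3-dicarbonyl compound.

The 2-fluorophenyl member and the oxazol-2-yl member share one chain of atoms. C3 carries a methyl group, is double-bonded to C2 and is single-bonded to O4. C2 carries one hydrogen and is bonded to C8, a ketone carbon that holds the carbonyl oxygen O7 and a trifluoromethyl group. O4 is bonded to the acyl carbon C6, which holds a carbonyl oxygen of its own and the group that differs between the two members. In both members O7-C6 forms and O4-C6 breaks. Along the chain, C8-C2 rises to a double bond, C3-O4 rises to a double bond, O7-C8 drops to a single bond and C2-C3 drops to a single bond. The changed group is bonded directly to C6, the atom that takes part in both O7-C6 and O4-C6. In the 2-fluorophenyl member this group is a six-membered carbon ring with a fluorine on the ring carbon next to the point of attachment. In the oxazol-2-yl member it is a five-membered ring of three carbons, one nitrogen and one oxygen, attached through the ring carbon that lies between the nitrogen and the oxygen. Each product is an enol ester with the acyl group on O7, the methyl group on the ketone carbon C3 and the trifluoromethyl group on the enol carbon C8.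

Either member's barrier starts from the reactant at its lowest located minimum; the level B3LYP-D3(BJ)/def2-SVP and the gas phase hold for every barrier here; gaps of 1.0 kcal/mol or less are left uncalled; no structure is optimised anew for the other kind of energy: geometries and harmonic frequencies are those of B3LYP-D3(BJ)/def2-SVP; the free energies are for 298.15 K, each molecule taken as an ideal gas at 1 atm.

The barriers in electronic energy are 13.8 kcal/mol for the 2-fluorophenyl member and 16.2 kcal/mol for the oxazol-2-yl member; the gap is 2.4 kcal/mol, and the lower barrier is the 2-fluorophenyl member's.

In free energy one finds a barrier of 14.0 kcal/mol for the 2-fluorophenyl member and of 15.6 kcal/mol for the oxazol-2-yl member; the 2-fluorophenyl member's is the lower by 1.6 kcal/mol.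

From electronic energy to free energy the 2-fluorophenyl member's barrier moves by +0.2 kcal/mol and the oxazol-2-yl member's by -0.6 kcal/mol: the gap (the oxazol-2-yl member's barrier less the 2-fluorophenyl member's) goes from +2.4 kcal/mol to +1.6 kcal/mol and so moves by 0.8 kcal/mol.

Taking the counted pairs of the class together, 311 pairs of 235 reactions, the sizes of the moves have these medians: 0.6 kcal/mol for a barrier, 0.4 kcal/mol for a gap; for eight of ten gaps the move is 0.7 kcal/mol or less; 175 of the pairs have a gap that is called in electronic energy: in free energy the order is kept in 148 of these, turned round in none and too close to call in 27; this pair is one of those counted.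

With a further pair of the class in view, the gap in free energy is estimated as the gap in electronic energy, plus or minus 0.7 kcal/mol in eight cases of ten; a barrier by itself moves by 0.6 kcal/mol in the median, more than a gap (0.4 kcal/mol) but less than twice as far; the 0.7 kcal/mol comes from the spread of the gaps' moves and holds nothing of the error of the harmonic treatment.

This pair's own move of the gap, 0.8 kcal/mol, lies beyond the 0.7 kcal/mol of eight in ten; the order of the two holds, with the 2-fluorophenyl member the lower in electronic energy as in free energy.

How often such an estimate holds was counted on some computed cases of the class; for further cases it may hold less often.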